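Start with what sits on the reacting atoms in `[CH2:5]=[CH:8][S:6][CH2:7][C:1]#[C:9]c1ccc(Br)cc1`. C9 carries the bromophenyl ring and is triple-bonded to C1. C1 is joined to the methylene carbon C7, and C7 is bound to the sulfur S6. S6 in turn carries a vinyl group, with C8 next to sulfur and C5 as its terminal methylene carbon. So the aryl group stands right on the alkyne carbon that has to take the new bond, and sulfur stands between the propargyl part and the vinyl part.

The step as drawn is `Brc1ccc([C:9]#[C:1][CH2:7][S:6][CH:8]=[CH2:5])cc1>>Brc1ccc([C:9]([CH2:5][CH:8]=[S:6])=[C:1]=[CH2:7])cc1`.

The step drawn here, read from left to right, is a propargyl Claisen-type [3,3]-sigmatropic rearrangement to an allene.

Read off the drawing, C5-C9 forms and S6-C7 breaks. C8-S6 and C7-C1 each rise to a double bond, C1-C9 drops from a triple to a double bond, and C5-C8 drops to a single bond. At the transition state, S6, C7, C1, C9, C5 and C8 form a ring of six atoms.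

From these structures one would expect a single transition state and one stage. The forecaster reasoned that the pi bonds would reorganize in one event, with no charged or radical intermediate needed. The forecaster also reasoned that S6-C7 would be a weak bond, so its loosening should run ahead of the tightening of C5-C9. The forecaster judged that the product would be little more stable than the aryl alkyne reactant, so the transition state should sit roughly midway. For the height, the forecaster reasoned that the rigid linear alkyne would add to the barrier and that the weak carbon-sulfur bond would take from it.

Now to the calculation. The setting, unless another is named: electronic energy, B3LYP-D3(BJ)/def2-SVP, the gas phase, with a barrier measured from the minimum at the reactant end of the path. The bond orders are of Wiberg's kind, in the IAO basis and the charges are IAO charges.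

Where does the transition state lie? The transition state comes at 48% of the stretch of the path in which the bonds change. The blind forecast that the transition state would be central holds: at the transition state the two forming and breaking bonds stand, on average, at 48% of their change in bond order; under 40% counts as early and over 60% as late, so it is central; the per cent of the stretch measures something else, the place on the way.

How high is the climb? The calculation gives a barrier that comes to 29.1 kcal/mol above the minimum at the reactant end of the path, in electronic energy at ωB97M-V/def2-TZVP//B3LYP-D3(BJ)/def2-SVP in the gas phase. The path itself shows a barrier that comes to 22.8 kcal/mol above the minimum at the reactant end of the path, in electronic energy at B3LYP-D3(BJ)/def2-SVP in the gas phase. The blind forecast of 28.0 kcal/mol for the barrier in electronic energy above the minimum at the reactant end of the path at B3LYP-D3(BJ)/def2-SVP in the gas phase was 5.2 kcal/mol too high.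

Do the two bonds change together or one after the other? The blind forecast that S6-C7 would change before C5-C9 along the path has the numbers leaning for it: they put S6-C7 ahead just past the saddle point, though not by enough on every measure for a firm call. The forecast that the path would run in one stage holds: along the path the bonds change in one stage.

Look now at C5-C9 and S6-C7 on the far side of the saddle point: the point at 51% of the stretch of the path in which the bonds change has an electronic energy at B3LYP-D3(BJ)/def2-SVP in the gas phase of 22.6 kcal/mol above the minimum at the reactant end of the path, with 2.06 Å for C5-C9 (bond order 0.45), 2.41 Å for S6-C7 (0.37). Then the same two bonds once more: the point at 100% of that stretch has an energy of 3.6 kcal/mol, with 1.57 Å for C5-C9 (bond order 0.91), 3.00 Å for S6-C7 (0.03).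

The point at 100% of that stretch is not the path's end: its energy stands 9.6 kcal/mol above the minimum at the product end of the path. The step as a whole has a reaction energy that comes to -6.0 kcal/mol between the minima at the two ends of the path, in electronic energy at B3LYP-D3(BJ)/def2-SVP in the gas phase.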